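Start with what is drawn. The reactant `[H]/[N:1]=[N:3]/OC[CH:8](O)[OH:4]` carries a diazene unit, N1 doubly bonded to N3, and N3 is attached to an ether oxygen. That oxygen is joined to a methylene carbon, and the methylene carbon is joined to C8. On C8 sit two hydroxyl groups and the hydrogen H8; one of the hydroxyl groups is O4 with its hydrogen H4. In the product `O[C:8](CO[NH:3][NH2:1])=[O:4]` both hydrogens have moved to nitrogen. N3-H8 forms and N1-H4 forms, while C8-H8 breaks and O4-H4 breaks. C8-O4 rises to a double bond, which leaves a carboxylic acid group, and N3-N1 drops to a single bond. The reacting atoms N1, N3, H8, C8, O4 and H4 form a ring of six atoms at the transition state.

What would one expect from the structures alone? The forecaster reasoned that the second hydroxyl group on C8 should make H8 easier to release. It reasoned that the tether should keep N3 near C8, and that trading a diazene for a hydrazine and a carbonyl group should release much energy. The forecaster concluded that the barrier should therefore lie in the middle range for such hydrogen transfers. The forecaster pictured the shift of H4 to N1 as the easy motion that would set up the nitrogen pair to take H8. It thought that C8-H8 would give way before N3-H8 builds up. The forecaster inferred that the two hydrogen motions would run out of step, so that a single transition state would still show two stages. The forecaster argued that the energy release would be offset by the demands of the two joined rings, and that the transition state should sit midway.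

Now to the path itself, with two conventions stated once. On the energies, barriers are counted from the minimum at the reactant end of the path; unless something else is named they are given in electronic energy, in the gas phase, at B3LYP-D3(BJ)/def2-SVP. On the bonding measures, charges are IAO charges and bond orders are Wiberg bond orders in the IAO basis.

Look at the two hydrogens near the reactant end, each still on its original atom, and at their distances to the nitrogens: at 4% of the stretch of the path in which the bonds change the electronic energy at B3LYP-D3(BJ)/def2-SVP in the gas phase is 14.4 kcal/mol above the minimum at the reactant end of the path, with N3-H8 at 2.10 Å (bond order 0.02), N1-H4 at 1.88 Å (0.08), C8-H8 at 1.11 Å (0.89), O4-H4 at 0.98 Å (0.78).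

How high is the top of the path? The calculation finds a 42.8 kcal/mol barrier in electronic energy above the minimum at the reactant end of the path at B3LYP-D3(BJ)/def2-SVP in the gas phase. A second functional on the same geometries yields a 52.6 kcal/mol barrier in electronic energy above the minimum at the reactant end of the path at ωB97M-V/def2-TZVP//B3LYP-D3(BJ)/def2-SVP in the gas phase. Against that height, the blind forecast of 27.0 kcal/mol for the barrier in electronic energy above the minimum at the reactant end of the path at B3LYP-D3(BJ)/def2-SVP in the gas phase lies 15.8 kcal/mol under the calculated value.

Where along the stretch does that top lie? The transition state lies at 63% of the stretch of the path in which the bonds change. On its position, the blind forecast that the transition state would be central holds: judged by how far the bond changes have come, the transition state is central.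

Beyond the top the thing to watch is H8, sitting between C8 and N3, and how H4 stands relative to O4 and N1: at 74% of the stretch of the path in which the bonds change the electronic energy at B3LYP-D3(BJ)/def2-SVP in the gas phase is 36.6 kcal/mol above the minimum at the reactant end of the path, with N3-H8 at 1.32 Å (bond order 0.55), N1-H4 at 1.06 Å (0.75), C8-H8 at 1.43 Å (0.33), O4-H4 at 1.55 Å (0.15).

That leaves the sequence of the two bonds to H8 and the shape of the path. The blind forecast that C8-H8 would change before N3-H8 along the path stays open: the calculation does not settle it. As to the stages, the forecast that the path would run in two stages does not hold: the path runs in one stage.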